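`c1c2c([n:6][c:4](c3OCCc4c(cccc4)-c32)[C:1]([N:5]([CH3:2])[CH2:7]c2ccccc2)=[O:3])ccc1`

Next to the moving part sit the carbonyl oxygen O3 and the quinoline carbon C4, both on C1, and the methyl carbon C2 and the benzyl carbon C7, both on N5. In that quinoline, N6 is bonded to C4. Here is the molecule: `c1c2c([n:6][c:4](c3OCCc4c(cccc4)-c32)[C:1]([N:5]([CH3:2])[CH2:7]c2ccccc2)=[O:3])ccc1`. The moving part is the bond C1-N5.

The motion is a rotation around the bond from carbon to nitrogen in a tertiary amide. At the start C2 stands on the side of O3, and at the end C7 does. Behind both energies and geometries stands a neural network potential named OrbMol v2.

The forecaster read C1-N5 as an amide bond with partial double-bond character, and took the barrier to be mainly the price of losing nitrogen's lone-pair donation into the carbonyl as the plane twisted away. The ring around C4, with N6 on one side and the ring-fused alkoxy oxygen on the other, seemed certain to sit well out of the amide plane, leaving it little to give the carbonyl and keeping the barrier above that of a flat benzamide. The electron-poor ring made C1 hungrier for donation, which pulled the same way. Against that, the forecaster reckoned the crowded start would be partly relieved at the transition state, and the gas phase offered nothing to stabilise the polar flat form, which led to a middling estimate. The two ends differed only in which group, methyl C2 or benzyl C7, sat beside O3, and both attach through a carbon with little bulk at the first atom, so the gap looked tiny. The start put the benzyl phenyl near the quinoline, where the two rings could attract each other, so the end was placed a shade higher. At the saddle point, nitrogen was pictured going pyramidal and the axis stretching.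

Now the calculation. The potential imitates ωB97M-V in def2-TZVPD. C1-N5 moves from 1.35 Å at the start to 1.44 Å in the transition structure and to 1.36 Å at the end. For the axis at the transition state the guess, 1.44 Å, equals what was computed. What does the nitrogen do on the way over? The sum of the three bond angles at N5 goes from 360° at the start to about 335° at the saddle point and to 359° at the end. The dihedral angle O3-C1-N5-C2 runs from about 0° through 55° in the transition state to about 170°. The dihedral angle O3-C1-N5-C7 passes from about 175° at the start to -73° at the transition state and to about 5° at the end. At the transition state C2 and C7 straddle the carbonyl plane and lean toward O3. And the carbonyl and its ring-side neighbour? C1-O3 is 1.20 Å in the transition state, against 1.22 Å at the start and 1.22 Å at the end, and C1-C4 is 1.51 Å at the start, 1.52 Å in the transition state and 1.51 Å at the end. C1-C4 turns as well on the way: the departure from flat about C1-C4 passes from about 65° at the start to about 50° at the transition state and to about 90° at the end.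

Now the bill. Numbers mean gas-phase electronic energy, measured from the first minimum. The calculation yields a 22.3 kcal/mol barrier. A single initial conformer stands behind the barrier. The guess of 16.5 kcal/mol for the barrier lay 5.8 kcal/mol too low. Where does the trip finish? The step ends 3.6 kcal/mol above its start, and that leaves a return barrier of 18.7 kcal/mol. The guess for end minus start, 0.3 kcal/mol, proved 3.3 kcal/mol too low. Only one of the two paths over the top was computed.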